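The ethoxy member: `CCO[C:4]1=[CH:5][CH:3]=[CH:7][C:9](C)(C)[S:2]1>>CCO[C:4](/[CH:5]=[CH:3]\[CH:7]=[C:9](C)C)=[S:2]`. The ethyl member: `CC[C:4]1=[CH:5][CH:3]=[CH:7][C:9](C)(C)[S:2]1>>CC[C:4](/[CH:5]=[CH:3]\[CH:7]=[C:9](C)C)=[S:2]`.

One class holds both reactions shown: taken from left to right as drawn, either one is a six-electron ring opening of a 2H-thiopyran, in which the bond from sulfur to the saturated ring carbon breaks, to an open-chain thiocarbonyl compound with a cis middle double bond.

Single change between the two: the group on C4 is ethoxy in the ethoxy member and ethyl in the ethyl member. Note for later: in the ethoxy member an oxygen is the atom bonded to C4; in the ethyl member it's a methylene carbon. Left-hand side of each reaction: a six-membered ring with one sulfur in it. Ring bonds to keep in mind: C4-C5 and C3-C7 are the double bonds, and C9 is the saturated carbon with two methyl groups, bonded to S2. Right-hand side of each: an open chain, with S2 as the terminal sulfur of the thiocarbonyl unit at C4. Same bond changes in both members. S2-C9 breaks, and no bond forms between atoms that were unbonded on the left. S2-C4, C3-C5 and C9-C7 each rise to a double bond. C7-C3 and C5-C4 each drop to a single bond. Where the changed group stands: directly on C4 on both sides, so on an atom whose bonds change, a ring carbon on the left and the thiocarbonyl carbon on the right. From there it's two bonds away from S2, the sulfur that loses C9.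

Neither the kind of energy nor the medium changes: each number is an electronic reaction energy in the gas phase; the four numbers rest on the structures optimised at B3LYP-D3(BJ)/def2-SVP; two reaction energies within 1.0 kcal/mol of each other are too close to call; otherwise the more negative one is named as the lower; both reaction energies are defined alike: the difference between the reactant and the product, each at its lowest located minimum, with the left-hand side subtracted.

Taken at B3LYP/def2-SVP, the reaction energy is -5.0 kcal/mol in the ethoxy member's case and 8.9 kcal/mol in the ethyl member's; the ethoxy member's reaction energy is the lower of the two, by 13.9 kcal/mol.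

The ethoxy member has a reaction energy of -1.3 kcal/mol at B3LYP-D3(BJ)/def2-SVP, the ethyl member one of 12.9 kcal/mol; the two differ by 14.2 kcal/mol, with the ethoxy member the lower.

The ethyl member's reaction energy less the ethoxy member's equals the energy of an exchange on paper, in which the ethyl member's reaction runs forwards and the ethoxy member's backwards.

Putting B3LYP-D3(BJ)/def2-SVP in place of B3LYP/def2-SVP shifts the ethoxy member's reaction energy by +3.7 kcal/mol and the ethyl member's by +4.0 kcal/mol; with its sign, the difference is +13.9 kcal/mol before and +14.2 kcal/mol after the change, 0.3 kcal/mol apart.

In this class, where 263 pairs of 242 reactions are counted, a pair's difference changes by a median of 0.3 kcal/mol, against 3.0 kcal/mol for a reaction energy alone, both as sizes; in eight pairs out of ten the change is 1.5 kcal/mol or less; a lower member is named at B3LYP/def2-SVP in 220 pairs; at B3LYP-D3(BJ)/def2-SVP that member stays lower in 215, gives way in none, and the call is too close in 5; this pair was itself counted for the class.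

For a pair of the class that was not counted, carry the difference at B3LYP/def2-SVP over unchanged; eight times out of ten the difference at B3LYP-D3(BJ)/def2-SVP lies within 1.5 kcal/mol of that; in 215 of the 220 ranked pairs the lower member stays the same; a difference changes by 0.3 kcal/mol in the median, a reaction energy on its own shifts by 3.0 kcal/mol: at least twice as much; the 1.5 kcal/mol reflects how the differences scatter, not how accurate either level is.

Carried over unchanged, this pair's difference would be off by 0.3 kcal/mol, within the 1.5 kcal/mol allowed; the ethoxy member stays the lower member, at B3LYP/def2-SVP and at B3LYP-D3(BJ)/def2-SVP.

How often such an estimate holds was counted on some computed cases of the class; for further cases it may hold less often.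

The reaction energies are better taken from ωB97M-V/def2-TZVP, which on the same geometries gives +5.5 kcal/mol for the ethoxy member and +19.4 kcal/mol for the ethyl member. In electronic energy the step for the ethoxy member is therefore uphill, not downhill.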